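I start at the reactant end, with every bond still as drawn. The molecule is `[H]/[N:2]=[C:7](O)/[N:4]=[CH:5]/N`. I read the chain atom by atom. N2 is an imine nitrogen and carries one hydrogen. It is double-bonded to C7. C7 also bears a hydroxyl group and is single-bonded to N4. N4 is double-bonded to C5. C5 carries one hydrogen and an amino group. That is the whole skeleton: N2, C7, N4, C5 in a row, with two double bonds and one single bond between them.

Now the product, `N[CH:5]1[NH:2][C:7](O)=[N:4]1`. N2 is joined to C5 here, so the chain has become a ring of four atoms. I go through the bonds one at a time. C5-N2 forms. C5-N4 drops to a single bond. C7-N4 rises to a double bond. C7-N2 drops to a single bond. The hydrogen stays on N2, the hydroxyl group stays on C7, the amino group stays on C5. Nothing breaks outright. At the saddle point the reacting atoms form a ring of four atoms.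

I write down my questions. How long is C5-N2 where the bond changes start, and what does the energy stand at there? Where on this stretch does the transition state lie? How high is the top? And what is left to do at the product end of the stretch?

I need conventions before any number. For the bonds, bond orders are Wiberg bond orders in the IAO basis and charges are IAO charges. For the energies, barriers are counted from the minimum at the reactant end of the path; unless something else is named they are given in electronic energy, in the gas phase, at B3LYP-D3(BJ)/def2-SVP.

I go to the start of the stretch and look at the gap between the two chain ends, N2 and C5. 3% into the stretch of the path in which the bonds change, the electronic energy at B3LYP-D3(BJ)/def2-SVP in the gas phase stands at 21.5 kcal/mol above the minimum at the reactant end of the path; C5-N2 is 2.34 Å long (bond order 0.09).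

Next I want the place of the saddle point. In the calculation, the transition state comes at 64% of the stretch of the path in which the bonds change. I also want a verdict on its character, and judged by how far the bond changes have come, the transition state is central.

One bond is new, so I follow that one. As for its progress, C5-N2 is half changed at 59% of the stretch of the path in which the bonds change. Does the path pause anywhere on the way? The computed profile says that the path runs in one stage.

Now the height. The top of the path shows a barrier in electronic energy above the minimum at the reactant end of the path at B3LYP-D3(BJ)/def2-SVP in the gas phase that comes to 33.8 kcal/mol. Beside it I put the second level on the same geometries, which yields a barrier in electronic energy above the minimum at the reactant end of the path at ωB97M-V/def2-TZVP//B3LYP-D3(BJ)/def2-SVP in the gas phase that comes to 31.3 kcal/mol.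

I cross the top and walk on toward the product end. The thing to look at is again the contact between N2 and C5, now inside the closing ring. 97% into the stretch of the path in which the bonds change, the electronic energy at B3LYP-D3(BJ)/def2-SVP in the gas phase stands at 29.6 kcal/mol above the minimum at the reactant end of the path; C5-N2 is 1.62 Å long (bond order 0.80).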